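`C[C@@:6]1(CC#N)[CH2:2][O:4][C:9]1=O>>C[C:6](CC#N)=[CH2:2].O=[C:9]=[O:4]`

`COC(OC)[C@@:6]1(C)[CH2:2][O:4][C:9]1=O>>COC(OC)[C:6](C)=[CH2:2].O=[C:9]=[O:4]`

Taken from left to right as drawn, each of the two reactions is a loss of carbon dioxide from a beta-lactone ([2+2] cycloreversion to an alkene).

The cyanomethyl member and the dimethoxymethyl member have the same ring on the left-hand side: four members, three carbons and one oxygen, with a carbonyl on one of the carbons. In ring order the atoms are C6, C2, O4 and C9, and C9 is bonded back to C6. C6 is a quaternary carbon, C2 a methylene, O4 the ring oxygen and C9 the carbonyl carbon. Each left-hand side is one molecule, and each right-hand side is two: an alkene and carbon dioxide. C6-C9 breaks and C2-O4 breaks, and the ring is gone. On the right-hand side, C6-C2 rises to a double bond, the one of the alkene, and O4-C9 rises to a double bond in carbon dioxide, where C9 carries both oxygens. C2 is now the methylene end of the alkene. The one group that changes stands on C6. The cyanomethyl member has a cyanomethyl group there, a methylene carrying a cyano group; the dimethoxymethyl member has a dimethoxymethyl group there, one carbon carrying two methoxy groups. On the left-hand side that group is attached directly to a ring atom whose bonds change. On the right-hand side it stands on C6 again, now a carbon of the alkene double bond.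

For both members the reaction energy is taken between the separate, relaxed molecules of the two sides, right-hand side less left-hand side; neither the kind of energy nor the level changes: each number is an electronic reaction energy at B3LYP-D3(BJ)/def2-SVP; the four numbers rest on the structures optimised in the gas phase; lower means more negative or less positive, and a lower member is named only where the two differ by more than 1.0 kcal/mol.

In the gas phase, -12.1 kcal/mol is computed as the reaction energy of the cyanomethyl member, -9.6 kcal/mol as that of the dimethoxymethyl member; the difference comes to 2.5 kcal/mol, and the lower value belongs to the cyanomethyl member.

The reaction energies in a conductor-like polarizable continuum model of acetonitrile are -9.5 kcal/mol (the cyanomethyl member) and -7.3 kcal/mol (the dimethoxymethyl member); the two differ by 2.2 kcal/mol, with the cyanomethyl member the lower.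

Subtracting the cyanomethyl member's reaction energy from the dimethoxymethyl member's gives the energy of a formal exchange: the dimethoxymethyl member's reaction forwards, the cyanomethyl member's backwards.

The step from the gas phase to the conductor-like model of acetonitrile changes the reaction energy of the cyanomethyl member by +2.6 kcal/mol and that of the dimethoxymethyl member by +2.3 kcal/mol; the difference reads +2.5 kcal/mol in the gas phase and +2.2 kcal/mol in the conductor-like model of acetonitrile and so changes by 0.3 kcal/mol.

Within the class (196 counted pairs from 106 reactions), a pair's difference changes by a median of 0.6 kcal/mol, against 2.7 kcal/mol for a reaction energy alone, both as sizes; in eight pairs out of ten the change is 1.0 kcal/mol or less; for the 140 pairs that can be ranked in the gas phase, the ranking in the conductor-like model of acetonitrile is the same in 120, reversed in none and too close to call in 20; the pairs counted for the class include this pair.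

Looking ahead to the next pair of this class, take the difference in the conductor-like model of acetonitrile to be its value in the gas phase: within 1.0 kcal/mol of that value eight times out of ten; the lower member stays the lower in 120 of 140 pairs that can be ranked; single reaction energies are shifted at least twice as much, 2.7 kcal/mol against 0.6 kcal/mol in the median; the 1.0 kcal/mol reflects how the differences scatter, not how accurate the continuum model is.

This pair: a change of 0.3 kcal/mol in the difference, within the 1.0 kcal/mol that covers eight pairs in ten; the cyanomethyl member stays the lower member, in the gas phase and in the conductor-like model of acetonitrile.

How often such an estimate holds was counted on some computed cases of the class; for further cases it may hold less often.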